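A: Start from `C[N:1]1[C:4](N)=[CH:7][N:9](O)[NH:8]1`. It is a ring of five atoms as drawn: N1, C4, C7, N9 and N8. N1 carries a methyl group, C4 an amino group, N9 a hydroxy group. C7 and N8 each bear a hydrogen.

B: And the products?

A: Two fragments, `C/[N:1]=[NH+:8]/[N-:9]O` and `N[C:4]#[CH:7]`. The three nitrogens stay joined as a chain, with the methyl group at one end and the hydroxy group at the other. The two carbons leave as an alkyne that keeps the amino group.

B: Then which bonds are touched?

A: N1-C4 breaks and N9-C7 breaks. C4-C7 rises from a double bond to a triple bond as drawn. N1-N8 rises to a double bond. In the drawn product N8 has a positive formal charge and N9 a negative one.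

B: What do the reacting atoms look like at the saddle point?

A: There they form a ring of five atoms. The saddle point and the minima on both sides of it were optimised at B3LYP-D3(BJ)/def2-SVP; each of the two other levels is a single point on those structures.

B: So the open questions are these. How high is the barrier? How does the number differ between the three levels? We need a convention to begin with.

A: Here it is: unless something else is named, an energy here is an electronic energy at B3LYP-D3(BJ)/def2-SVP in the gas phase, and a barrier is counted from the minimum at the reactant end of the path.

B: Shifts ahead of absolute values, then. What does the step to the M06-2X level do?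

A: For this saddle point, in electronic energy in the gas phase, the change from B3LYP-D3(BJ)/def2-SVP to M06-2X/def2-TZVP//B3LYP-D3(BJ)/def2-SVP raises the barrier, counted from the minimum at the reactant end of the path, by 6.8 kcal/mol.

B: And the other level?

A: There, in electronic energy in the gas phase, the change from B3LYP-D3(BJ)/def2-SVP to ωB97M-V/def2-TZVP//B3LYP-D3(BJ)/def2-SVP raises the barrier, counted from the minimum at the reactant end of the path, by 8.3 kcal/mol.

B: Now the barriers themselves, in that order of levels.

A: Keeping the structures of the saddle point and of the minima on both sides as B3LYP-D3(BJ)/def2-SVP gave them, the barrier in electronic energy above the minimum at the reactant end of the path in the gas phase is 61.7 kcal/mol at B3LYP-D3(BJ)/def2-SVP, 68.4 kcal/mol at M06-2X/def2-TZVP and 69.9 kcal/mol at ωB97M-V/def2-TZVP.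

B: What of the energy between the two ends of the path, taken the same way?

A: At the geometry's own level the calculation finds a reaction energy of 35.5 kcal/mol in electronic energy between the minima at the two ends of the path at B3LYP-D3(BJ)/def2-SVP in the gas phase.

B: Next level?

A: The single points yield a reaction energy of 40.5 kcal/mol in electronic energy between the minima at the two ends of the path at M06-2X/def2-TZVP//B3LYP-D3(BJ)/def2-SVP in the gas phase.

B: And the remaining one?

A: It comes out as a reaction energy of 42.1 kcal/mol in electronic energy between the minima at the two ends of the path at ωB97M-V/def2-TZVP//B3LYP-D3(BJ)/def2-SVP in the gas phase.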